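Start with what is drawn. Here is the ethyl member: `CC[CH:2]=[N+:4]=[N-:1].COC[C:6]#[CH:9]>>CC[C@H:2]1[N:4]=[N:1][C:6](COC)=[CH:9]1`. The diazo carbon C2 carries an ethyl group and a hydrogen, the alkyne end C9 carries a hydrogen, and C6 carries the methoxymethyl group. Now the second member: `[CH2:2]=[N+:4]=[N-:1].COC[C:6]#[CH:9]>>COC[C:6]1=[CH:9][CH2:2][N:4]=[N:1]1`. What has changed? One group: C2 bears a hydrogen where the ethyl group stood. Where does that sit relative to the reacting atoms? Directly on one of them: C2 is the atom that gains a bond to C9. Two bonds form, C2-C9 and N1-C6, and a ring of five atoms closes.

What would you expect from the structures alone? The forecaster reasoned that the filled orbital of the diazo compound would sit mainly on its carbon end. It reasoned that an alkyl group there would raise that orbital and strengthen its interaction with the empty orbital of the alkyne. The forecaster judged that the hydrogen on C9 would leave room for the ethyl group. The forecaster expected the ethyl member to have the lower barrier, and it guessed a figure for the gap.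

Now the energies: the setting, unless another is named: electronic energy, ωB97M-V/def2-TZVP//B3LYP-D3(BJ)/def2-SVP, the gas phase, with a barrier measured from the separated molecules. The blind forecast that the ethyl member would have the lower barrier holds: the barrier in electronic energy above the separated molecules at ωB97M-V/def2-TZVP//B3LYP-D3(BJ)/def2-SVP in the gas phase for the hydrogen member, 14.7 kcal/mol, is higher than that for the ethyl member, 11.7 kcal/mol. For the size of the effect, the barrier in electronic energy above the separated molecules at ωB97M-V/def2-TZVP//B3LYP-D3(BJ)/def2-SVP in the gas phase of the ethyl member lies 3.0 kcal/mol below that of the hydrogen member. The blind forecast of 1.5 kcal/mol for the gap by which the ethyl member would lie below the other, both barriers taken in electronic energy above the separated molecules at ωB97M-V/def2-TZVP//B3LYP-D3(BJ)/def2-SVP in the gas phase, came out 1.5 kcal/mol too small, which counts as a hit.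

Next, open up the two transition states. Which bonds do you ask about? Start with C2-C9, on the carbon that carries the change, and then take N1-C6. For the progress of these bonds, by bond order is meant the Wiberg bond order in the IAO basis, at B3LYP-D3(BJ)/def2-SVP. How far have they come, and how evenly? The two members are about the same in the mean share of their change in bond order that the two forming bonds have made, the share of its change in bond order that C2-C9 has made, the share of its change in bond order that N1-C6 has made and the synchronicity, all at the transition state. And where on the path does the saddle point stand? The transition state is early in both members.

Where does the step end, once the ring stands? The reaction energy in electronic energy between the separate, relaxed molecules of the two sides at ωB97M-V/def2-TZVP//B3LYP-D3(BJ)/def2-SVP in the gas phase for the hydrogen member, -58.9 kcal/mol, is higher than that for the ethyl member, -60.7 kcal/mol. Finally, take a second pair of barriers: the barrier in electronic energy above the separated molecules at B3LYP-D3(BJ)/def2-SVP in the gas phase for the ethyl member, 8.2 kcal/mol, is lower than that for the hydrogen member, 11.3 kcal/mol.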